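`[H]/N=[C:2](\[NH:5][C:6]#N)[NH:9]C`

As drawn, the central carbon C2 carries three nitrogens: N9 with a methyl group and one hydrogen, N5 with a cyano group, whose carbon is C6, and one hydrogen, and an unlabelled nitrogen joined to C2 by a double bond and bearing one hydrogen: `[H]/N=[C:2](\[NH:5][C:6]#N)[NH:9]C>>C[NH:9][C:6]#N.N=[C:2]=[NH:5]`. The steps classed with this one are steps that start from one molecule, taken from a public data set and computed anew; they share one pattern of bonds with it: a carbon-nitrogen bond forms, two carbon-nitrogen bonds break and a carbon-nitrogen single bond becomes a double bond. Of a structure only the changing bonds, and which of them have an atom in common, decide on membership; 10 non-hydrogen atoms is the largest member's size. The reactant is a guanidine, and N9, C2, N5 and C6 form an open chain in that sequence, ending in the triple bond of the cyano group to its terminal nitrogen. The new bond N9-C6 forms between the nitrogen that bears the methyl group and the cyano carbon. The bond N5-C6 breaks, and so does N9-C2. N5-C2 rises to a double bond. At the saddle point the reacting atoms N9, C2, N5 and C6 form a ring of four atoms. One molecule enters the step and two leave it. In methylcyanamide, N9 now bears the cyano group. In carbodiimide, C2 has double bonds to both of its nitrogens, and N5 has the cyano group no longer. Counted from the minimum at the reactant end of the path: electronic energies, gas phase, geometries from B3LYP-D3(BJ)/def2-SVP throughout. From M06-2X/def2-TZVP to ωB97M-V/def2-TZVP this step's barrier goes from 56.1 kcal/mol to 55.2 kcal/mol: by -0.9 kcal/mol. In its class, 162 steps computed alike, the same change comes to -1.2 kcal/mol in the median and to between -1.9 kcal/mol and -0.5 kcal/mol in eight of ten: this step lies inside that span. For a next step of this class computed alike, add the class's median to its barrier at M06-2X/def2-TZVP and allow 0.7 kcal/mol either way for the barrier at ωB97M-V/def2-TZVP: eight of ten or more of the counted steps lay inside. If nothing is added, this step's barrier at M06-2X/def2-TZVP is 0.9 kcal/mol off the one at ωB97M-V/def2-TZVP; the sum with the median, 54.9 kcal/mol, is 0.3 kcal/mol off, within the allowance. This step is one of the 162 steps counted.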